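`C/[N+:8]([CH2-:2])=[CH:9]/C#N.O=[N+]([O-])[CH:4]=[CH2:6]`

Which bonds have to be made, and which broken, among C2, C4, C6 and C9 in `C/[N+:8]([CH2-:2])=[CH:9]/C#N.O=[N+]([O-])[CH:4]=[CH2:6]>>C[N:8]1[CH2:2][C@@H:4]([N+](=O)[O-])[CH2:6][C@@H:9]1C#N`?

As drawn, from left to right, this step is a 1,3-dipolar cycloaddition of an azomethine ylide to an alkene.

What are the two molecules on the left? One is the azomethine ylide `[CH2-:2]/[N+:8](C)=[CH:9]\C#N`, a chain of C2, N8 and C9. C2 is a methylene end with a formal negative charge, N8 carries a formal positive charge, and the cyano group stands on C9. The other is the alkene `[CH2:6]=[CH:4][N+](=O)[O-]`, whose double bond joins C4 to C6. The nitro group stands on C4, and C6 is a methylene end.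

Which bonds are new on the right? C9-C6 forms between the cyano-bearing carbon of the ylide and the methylene end of the alkene, and C2-C4 forms between the methylene end of the ylide and the nitro-bearing carbon.

What is gone? No bond is lost outright. C6-C4 drops to a single bond. The carbon-nitrogen double bond of the ylide is drawn as a single bond in the product, and the formal charges on C2 and N8 are gone.

What is the molecule on the right? The product `C[N:8]1[CH2:2][C@@H:4]([N+](=O)[O-])[CH2:6][C@@H:9]1C#N` is a five-membered ring with one nitrogen in it. C4 and C9 are drawn there as stereocentres.

Throughout this class two molecules become one; a reaction energy here is the product side's energy less the reactant side's, taken between the separate, relaxed molecules of the two sides; a single level serves throughout, B3LYP-D3(BJ)/def2-SVP in the gas phase, for geometries and harmonic frequencies too; free energies are for ideal gases at 298.15 K, each species at 1 atm.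

A correction of +18.7 kcal/mol leads from this step's reaction energy of -59.9 kcal/mol in electronic energy to -41.2 kcal/mol in free energy.

Two molecules end as one, so free motion has turned into vibration: the entropy term alone comes to +14.7 kcal/mol; beside the entropy term stands +4.0 kcal/mol of zero-point energy and thermal enthalpy.

Leaving the class aside and counting all 22,021 computed steps in which two molecules become one, none larger than 28 non-hydrogen atoms, the correction has a median of +18.1 kcal/mol, and four in five lie between +16.1 kcal/mol and +19.7 kcal/mol; a step of an unknown class can go by this: add 18.1 kcal/mol to its electronic reaction energy, give or take 2.0 kcal/mol. The margin is too narrow for some kinds of joining, though, whose correction is only about 15 kcal/mol.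

+18.7 kcal/mol is the median correction of 449 counted steps of this one class; four in five of them lie from +17.6 kcal/mol to +19.7 kcal/mol; the step told here stands inside that range.

The reaction energy in free energy of a further step of this class is estimated by its electronic reaction energy plus 18.7 kcal/mol, the margin being 1.1 kcal/mol (how far that range reaches from its median); the margins told here describe the correction's spread, not the reaction energy's accuracy.

For this step the coarser estimate is -41.8 kcal/mol, the computed value -41.2 kcal/mol: 0.6 kcal/mol away, inside the coarser rule's margin of 2.0 kcal/mol.

With the class's median, -59.9 kcal/mol plus 18.7 kcal/mol, the estimate for this step, -41.2 kcal/mol, meets the computed value to the tenth; of the two the class's rule lands nearer.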